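First reaction: `Cc1c[n:11][n:9](C)[cH:2]1>>CC1=[C-:2][NH+:9](C)[N:11]=C1`. Second reaction: `[H]/[N:7]=[CH:5]\[CH:12]=[C:8](\C)N>>C[C@@:8]1(N)[C@@H:5]2[NH:7][C@@H:12]21`. How close do the barrier of the hydrogen shift on the dimethylpyrazole ring and the barrier of the double ring closure of the open-chain amino imine lie, in electronic energy and in free energy?

I start on the left side of the first reaction. It is a ring of five atoms with two neighbouring nitrogens, a pyrazole. I walk round it. C2 bears one hydrogen, H2. Next to C2 stands N9, and N9 bears a methyl group. Next to N9 stands N11, which bears no substituent. Then comes a ring carbon with one hydrogen of its own. Then comes a ring carbon with the other methyl group, and that carbon closes the ring back to C2. Five ring atoms, two methyl groups, two ring hydrogens. That reading is settled.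

Now the right side. The ring is still there, with the same five atoms in the same sequence. The former H2 sits on N9 now. So N9-H2 forms and C2-H2 breaks. N9 has four single bonds: to C2, to N11, to its methyl group and to the former H2. It carries a formal plus. C2 has no hydrogen now and carries a formal minus. The drawing places one double bond between C2 and the methyl-bearing carbon, and one between N11 and the ring carbon next to it. The plus and the minus stand on neighbouring atoms, and the molecule as a whole stays neutral. What is new at the end? A nitrogen with a hydrogen on it, and a pair of opposite formal charges. The hydrogen has gone one atom along the ring, from carbon to nitrogen. Every heavy atom keeps its neighbours. The optimised saddle point has three of the four named atoms in a ring, and a bond that changes lies outside it: N9-N11, which is single in the Kekulé form on both sides and changes only in its computed order.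

Now the second reaction. Its left side is an open chain with no ring at all. I read along it. N7 bears one hydrogen and is double-bonded to C5. C5 bears one hydrogen and has a single bond to C12. C12 bears one hydrogen and is double-bonded to C8. C8 bears a methyl group and an amino group. That makes two double bonds joined by one single bond, with an imine nitrogen at one end of the run. The drawing marks the geometry at both double bonds.

The right side is a different shape. I see two rings of three atoms that share the pair C5 and C12. One ring is C8, C5 and C12, all carbon. The other ring is C5, N7 and C12, with the nitrogen in it. C8-C5 forms. C12-N7 forms. C8-C12 drops to a single bond. C5-N7 drops to a single bond. Both double bonds of the chain are gone. The methyl group and the amino group stay on C8, and N7, C5 and C12 each keep their hydrogen. The product drawing marks C8, C5 and C12 as stereocentres. What is new at the end? Two rings where the chain had none. In the calculation, the reacting atoms at the saddle point form a ring of four atoms.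

I lay the two side by side. Each reaction takes one molecule to one molecule. Each molecule has two nitrogens. I count the bonds to hydrogen. In the first reaction there are three on each methyl group and one on each of the two ring carbons, which makes eight. In the second reaction there are three on the methyl group, two on the amino group and one each on N7, C5 and C12, which also makes eight. The first molecule has seven heavy atoms, the second six. The nitrogens are neighbours in the first reaction and stand at opposite ends of the chain in the second. The first reaction starts with a ring and ends with the same ring. The second starts from a chain and ends with two rings. The first ends with two formal charges on neighbouring atoms. In the first a hydrogen changes atoms, one bond forming and one breaking. In the second two bonds form between heavy atoms and each hydrogen stays in place. Both drawings are now read, and I commit to that reading.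

Lining up the bonds that change, I note that one or more of the bonds that form or break in the first reaction end at a hydrogen atom, in the second reaction none does; both start from one molecule and end as one; the two are paired because their electronic barriers lie within 5.0 kcal/mol, their heavy atoms within three, they share no molecule and are not of one class.

The level is ωB97M-V/def2-TZVP on geometries from B3LYP-D3(BJ)/def2-SVP in the gas phase throughout; each barrier is counted from the minimum at the reactant end of the path. Zero-point and thermal terms come from a frequency calculation at B3LYP-D3(BJ)/def2-SVP, at 298.15 K.

The first reaction's barrier in kcal/mol: electronic energy 85.5; with zero-point energy 82.2; enthalpy 81.9; free energy (harmonic, 1 atm) 82.8; free energy (low modes after Grimme, 1 M) 82.5.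

From electronic energy to free energy, the second reaction's barrier in kcal/mol reads 84.6 (electronic energy), 82.2 (zero-point energy added), 81.9 (enthalpy), 82.8 (free energy, harmonic, 1 atm), 82.8 (free energy, low modes after Grimme, 1 M).

Both left-hand drawings are neutral molecules. From 1 atm to 1 M neither free-energy barrier moves: in each reaction one species becomes one saddle point. Apart from the standard state, the last step moves the first reaction's barrier by about -0.4 and the second's by about 0.0 kcal/mol: the low modes' treatment after Grimme.

In electronic energy and in free energy (low modes after Grimme, 1 M) alike the two barriers lie within 1.0 kcal/mol of each other. Zero-point energy gives -0.9, the step to enthalpy 0.0, the step to free energy 0.0 and the last step -0.3 kcal/mol to the first reaction's barrier less the second's: in sum -1.2 kcal/mol, from +0.9 kcal/mol in electronic energy to -0.3 kcal/mol in free energy (low modes after Grimme, 1 M); a plus raises the first reaction's barrier against the second's. The largest of the four parts is that of zero-point energy; among pairs of this kind (a hydrogen at the changing bonds in one reaction alone; both from one molecule to one) drawn as this one is, computed alike, in which one step leads at all, it is that step in 74 of every 100. Zero-point energy shifts the first reaction's barrier by -3.3 and the second reaction's by -2.4 kcal/mol; 0.9 kcal/mol lies between the two steps, and the lower one is the first reaction's.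

C2-H2, the bond that breaks, sits on the ring carbon between N9 and the carbon with the methyl group. For the dimethylpyrazole and the amino imine, above 2,500 cm-1 the first reaction has eight modes in the reactant and seven at the saddle point, the second eight and eight; in both the first count equals the number of bonds to hydrogen atoms; in the first reaction one bond to hydrogen breaks, C2-H2, and one such mode is missing at the saddle point; in the second reaction none breaks and none is missing.

Now the stretches of those bonds to hydrogen, and everything else: of the two zero-point steps the modes above 2,500 cm-1 give -4.5 in the first reaction and -0.1 kcal/mol in the second, 4.4 kcal/mol apart, the lower in the first reaction; all other modes together give +1.2 in the first and -2.3 kcal/mol in the second.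

My pair puts one moving hydrogen in the first reaction, and the zero-point step is the lower where a hydrogen is among the atoms whose bonds form or break, as in 79 of 100 pairs of this kind; here every pair of the kind is counted, whichever step leads, and only the two zero-point steps are compared.

In the first reaction one stretch of a bond to hydrogen, a mode above 2,500 cm-1, is there in the reactant and not at the saddle point: that of the bond that breaks; its zero-point energy comes off the barrier; of the 4.4 kcal/mol that the modes above 2,500 cm-1 put between the two zero-point steps, all other modes together take back 3.5 kcal/mol.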